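For the step `C/[N:2]=[N+:9](\C)[N-:4]C(=O)CC#N.CS[C:5]#[CH:3]>>CS[C:5]1=[CH:3][N:4](C(=O)CC#N)[N:9](C)[N:2]1C`, how high is the barrier, how long are the two new bonds at the transition state, and how far along the path does that transition state lie?

The forecaster thought at once that the substituents should set the polarity of this step. The step drawn here, read from left to right, is a 1,3-dipolar cycloaddition of an azimine to an alkyne. Partner A is `C/[N:2]=[N+:9](\C)[N-:4]C(=O)CC#N`, which bears N2, N4 and N9, and partner B is `[CH:3]#[C:5]SC`, which bears C3 and C5.

In partner A the three nitrogens form a chain, N2, N9, N4. N2 carries a methyl group and a double bond to N9. N9 carries a second methyl group and the formal positive charge, and N4 carries the formal negative charge and an acyl group that ends in a cyano group. In partner B the triple bond joins C5, which bears the methylthio group, to the terminal C3, which bears a hydrogen. The drawn product is a five-membered ring of N2, N9, N4, C3 and C5. Two bonds form, N2-C5 and N4-C3, while N2-N9 drops to a single bond and C5-C3 drops from a triple to a double bond.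

The forecaster reasoned that the sulfur lone pair should flow into the triple bond, and that C3 should then be the electron-rich end and C5 the electrophilic end. It reasoned that the carbonyl should pull density from N4, and that N2 with only its methyl group should be the nucleophilic terminus. The pairing of C3 with N4 and of C5 with N2 should then be the matched one. The electron-rich carbon reaching the electron-poor nitrogen was expected to lead, so N4-C3 should be the tighter contact at the saddle point, while N2-C5 should lag.

For the barrier, the forecaster argued that the acyl group should stabilise the azimine by spreading the negative charge on N4. Bending that partner toward the alkyne should therefore be costly. The linear alkyne should also have to bend at both carbons. The forecaster reasoned that the match across the two new bonds should work against these costs. Two molecules coming together should lose entropy as well. The forecaster concluded that these terms should yield one estimate of the free energy barrier. The forecaster pictured a central transition state, and it expected the saddle point to sit midway along the path.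

Now the calculation. Here along the path the bonds change in one stage.

The bond closing on the sulfur-bearing carbon is the next question. The optimised saddle point has N2-C5 measuring 2.22 Å at the transition state. The forecast of 2.45 Å for N2-C5 was 0.23 Å too long. The new ring then holds N2-C5 measuring 1.41 Å at the product end of the path.

The other forming bond runs from the acylated nitrogen to the terminal carbon. The same saddle point has N4-C3 measuring 2.09 Å at the transition state. The forecast of 2.15 Å for N4-C3 was 0.06 Å too long, which counts as a hit. The ring ends with N4-C3 measuring 1.44 Å at the product end of the path.

The next question is how far the bonds have come, and the charges are IAO charges and the bond orders are of Wiberg's kind, in the IAO basis, at B3LYP-D3(BJ)/def2-SVP. The bond order of N2-C5 at the transition state, 0.31, and that of N4-C3, 0.34, are about the same. The bonds already present in the partners stand as N2-N9 with a bond order of 1.36 at the transition state, N9-N4 with a bond order of 1.22 and C5-C3 with a bond order of 2.39. N2-C5 has covered 28% of the way to its product bond order, and N4-C3 has covered 34% of the way to its product bond order. On average the two forming bonds stand at 31% of their change in bond order. The blind forecast that the transition state would be central does not hold: the transition state is early.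

Across the two partners, the gap from the HOMO of partner A to the LUMO of partner B at B3LYP-D3(BJ)/def2-SVP, 6.8 eV, is larger than the gap from the HOMO of partner B to the LUMO of partner A at B3LYP-D3(BJ)/def2-SVP, 3.9 eV.

Energies close the answer. The level is ωB97X-D/def2-TZVP//B3LYP-D3(BJ)/def2-SVP in the gas phase and the energies are given in free energy (low modes after Grimme, 1 M), unless something else is named; a barrier is counted from the separated molecules. Over the whole step the calculation has a reaction energy of -45.5 kcal/mol in free energy (low modes after Grimme, 1 M) between the separate, relaxed molecules of the two sides at ωB97X-D/def2-TZVP//B3LYP-D3(BJ)/def2-SVP in the gas phase.

Continuum treatment of the medium is the next point. Going from the gas phase to the SMD (solvation model based on density) continuum model of toluene at B3LYP-D3(BJ)/def2-SVP, in electronic energy, moves the barrier, counted from the separated molecules, by 0.8 kcal/mol, which counts as about the same. Going from the gas phase to the SMD (solvation model based on density) continuum model of acetonitrile at B3LYP-D3(BJ)/def2-SVP, in electronic energy, raises the barrier, counted from the separated molecules, by 2.9 kcal/mol.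

The height of the barrier itself remains. Keeping the structures of the saddle point and of the minima on both sides as B3LYP-D3(BJ)/def2-SVP gave them, the barrier in free energy (low modes after Grimme, 1 M) above the separated molecules in the gas phase is 16.3 kcal/mol at B3LYP-D3(BJ)/def2-SVP, 15.9 kcal/mol at B3LYP-D3(BJ)/6-31G(d), 18.6 kcal/mol at M06-2X/6-31G(d), 14.9 kcal/mol at PBE0-D3(BJ)/def2-SVP and 24.5 kcal/mol at ωB97X-D/def2-TZVP. The blind forecast of 23.0 kcal/mol for the barrier in free energy (low modes after Grimme, 1 M) above the separated molecules at ωB97X-D/def2-TZVP//B3LYP-D3(BJ)/def2-SVP in the gas phase was 1.5 kcal/mol too low, which counts as a hit.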